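Look at the two molecules before anything else. In `Cl[c:8]1o[cH:7][cH:2][cH:3]1` you see a five-membered ring with one oxygen; C8 carries a chlorine, while C7, C2 and C3 each carry a hydrogen. In `N#C/[CH:9]=[CH:6]\C#N` each carbon of the double bond, C9 and C6, bears a cyano group, and the two cyano groups stand on the same side. What has to happen to reach `N#C[C@@H:9]1[C@@:8]2(Cl)O[C@H:7]([CH:2]=[CH:3]2)[C@@H:6]1C#N`? C8-C9 forms and C7-C6 forms. C8-C3 drops to a single bond, C2-C7 drops to a single bond, C9-C6 drops to a single bond, and C3-C2 rises to a double bond. The reacting atoms make a ring of six atoms at the transition state, and the approach is endo.

How high would you put the climb with no computer at hand? The forecaster reasoned that the oxygen ring should be a reluctant partner, since it would give up its cyclic stabilisation. It thought that the two cyano groups would speed the addition. The chlorine on C8 was expected to make the climb somewhat harder. For the reaction energy, the forecaster argued that turning two pi bonds into two sigma bonds should pay, and that the cost of the bridged product would take part of that back.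

Now you need a convention: the level is ωB97M-V/def2-TZVP//B3LYP-D3(BJ)/def2-SVP in the gas phase and the energies are given in electronic energy, unless something else is named; a barrier is counted from the separated molecules. For this saddle point the calculation gives a 14.7 kcal/mol barrier in electronic energy above the separated molecules at ωB97M-V/def2-TZVP//B3LYP-D3(BJ)/def2-SVP in the gas phase. On the height of the climb, the blind forecast of 17.0 kcal/mol for the barrier in electronic energy above the separated molecules at ωB97M-V/def2-TZVP//B3LYP-D3(BJ)/def2-SVP in the gas phase came out 2.3 kcal/mol too high. The product side comes out as a reaction energy of -16.6 kcal/mol in electronic energy between the separate, relaxed molecules of the two sides at ωB97M-V/def2-TZVP//B3LYP-D3(BJ)/def2-SVP in the gas phase. The blind forecast of -17.0 kcal/mol for the reaction energy in electronic energy between the separate, relaxed molecules of the two sides at ωB97M-V/def2-TZVP//B3LYP-D3(BJ)/def2-SVP in the gas phase came out 0.4 kcal/mol too low, which counts as a hit.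

Is that the only number this saddle point can carry? It is one of several. With vibrations in their ground state you get a 15.8 kcal/mol barrier in electronic energy with zero-point energy above the separated molecules at ωB97M-V/def2-TZVP//B3LYP-D3(BJ)/def2-SVP in the gas phase. The thermal step leads to a 15.1 kcal/mol barrier in enthalpy above the separated molecules at ωB97M-V/def2-TZVP//B3LYP-D3(BJ)/def2-SVP in the gas phase. Next comes a 28.8 kcal/mol barrier in free energy (harmonic, 1 atm) above the separated molecules at ωB97M-V/def2-TZVP//B3LYP-D3(BJ)/def2-SVP in the gas phase. Treat the soft vibrations differently and you find a 29.2 kcal/mol barrier in free energy (low modes after Grimme, 1 atm) above the separated molecules at ωB97M-V/def2-TZVP//B3LYP-D3(BJ)/def2-SVP in the gas phase. What about the standard state? For dissolved species a free energy is referred to unit molar concentration of each species and not to unit pressure of a gas. On that footing the harmonic value is a 26.9 kcal/mol barrier in free energy (harmonic, 1 M) above the separated molecules at ωB97M-V/def2-TZVP//B3LYP-D3(BJ)/def2-SVP in the gas phase.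

Then change the method and keep the geometries: with the saddle point and the minima on both sides kept as optimised at B3LYP-D3(BJ)/def2-SVP, the barrier in electronic energy above the separated molecules in the gas phase comes to 12.6 kcal/mol at B3LYP-D3(BJ)/def2-SVP, 12.5 kcal/mol at M06-2X/6-311+G(d,p), 17.9 kcal/mol at ωB97X-D/def2-TZVP and 14.7 kcal/mol at ωB97M-V/def2-TZVP. One comparison against the geometry's own method: set against B3LYP-D3(BJ)/def2-SVP, ωB97X-D/def2-TZVP//B3LYP-D3(BJ)/def2-SVP raises the barrier, counted from the separated molecules, by 5.3 kcal/mol, both in electronic energy in the gas phase. Last, the surroundings: going from the gas phase to the SMD (solvation model based on density) continuum model of acetonitrile at B3LYP-D3(BJ)/def2-SVP, in electronic energy, moves the barrier, counted from the separated molecules, by 0.8 kcal/mol, which counts as about the same. For the other solvent, going from the gas phase to the SMD (solvation model based on density) continuum model of toluene at B3LYP-D3(BJ)/def2-SVP, in electronic energy, moves the barrier, counted from the separated molecules, by 0.2 kcal/mol, which counts as about the same.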